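`o1[cH:4][cH:1][cH:3][cH:8]1.C[C:9](C=O)=[CH2:5]`

Start with the bonds. C4-C5 forms. C8-C9 forms. These two join the furan `c1ccoc1` to the aldehyde-bearing alkene `C=C(C)C=O`. I read the labels off `o1[cH:4][cH:1][cH:3][cH:8]1.C[C:9](C=O)=[CH2:5]>>C[C@@:9]1(C=O)[C@@H:8]2O[C@@H:4]([CH:1]=[CH:3]2)[CH2:5]1` to be sure of the atoms.

C4 and C8 are the two ring carbons next to the oxygen. C5 is the methylene end of the alkene. C9 carries the methyl group and the aldehyde group.

Now the bonds that are already there. C4-C1 drops to a single bond. C3-C8 drops to a single bond. C5-C9 drops to a single bond. C1-C3 rises to a double bond. The product is `C[C@:9]1(C=O)[CH2:5][C@@H:4]2[CH:1]=[CH:3][C@H:8]1O2`, with the oxygen as a bridge from C4 to C8.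

At the saddle point the reacting atoms form a ring of six atoms: C4, C1, C3, C8, C9, C5. The approach is exo, and the aldehyde partner is s-cis. I commit to that shape and move on.

The saddle point and the minima on both sides were optimised at B3LYP-D3(BJ)/def2-SVP. Every other level is a single point on those geometries.

What is open? How high is the barrier at the geometry's own level? What does each of the other levels give for it? How far does each number stand from the first one? And what does the reaction give back?

I need a convention for what comes next: energies are given in electronic energy at B3LYP-D3(BJ)/def2-SVP in the gas phase, unless something else is named, and a barrier is counted from the separated molecules.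

Barriers, then, taken level by level: with the saddle point and the minima on both sides kept as optimised at B3LYP-D3(BJ)/def2-SVP, the barrier in electronic energy above the separated molecules in the gas phase comes to 17.4 kcal/mol at B3LYP-D3(BJ)/def2-SVP, 16.2 kcal/mol at B3LYP-D3(BJ)/6-31G(d), 22.2 kcal/mol at M06-2X/def2-TZVP and 22.5 kcal/mol at ωB97M-V/def2-TZVP.

Now the reaction energies, in the same order. At the geometry's own level I find a reaction energy in electronic energy between the separate, relaxed molecules of the two sides at B3LYP-D3(BJ)/def2-SVP in the gas phase that comes to -5.2 kcal/mol. Next in line stands a reaction energy in electronic energy between the separate, relaxed molecules of the two sides at B3LYP-D3(BJ)/6-31G(d)//B3LYP-D3(BJ)/def2-SVP in the gas phase that comes to -7.2 kcal/mol. The third entry is a reaction energy in electronic energy between the separate, relaxed molecules of the two sides at M06-2X/def2-TZVP//B3LYP-D3(BJ)/def2-SVP in the gas phase that comes to -6.5 kcal/mol. The fourth is a reaction energy in electronic energy between the separate, relaxed molecules of the two sides at ωB97M-V/def2-TZVP//B3LYP-D3(BJ)/def2-SVP in the gas phase that comes to -9.9 kcal/mol.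

That leaves the shifts in the barrier against the geometry's own level. To begin, going from B3LYP-D3(BJ)/def2-SVP to B3LYP-D3(BJ)/6-31G(d)//B3LYP-D3(BJ)/def2-SVP, in electronic energy in the gas phase, lowers the barrier, counted from the separated molecules, by 1.2 kcal/mol. Then, going from B3LYP-D3(BJ)/def2-SVP to M06-2X/def2-TZVP//B3LYP-D3(BJ)/def2-SVP, in electronic energy in the gas phase, raises the barrier, counted from the separated molecules, by 4.8 kcal/mol. And to finish, going from B3LYP-D3(BJ)/def2-SVP to ωB97M-V/def2-TZVP//B3LYP-D3(BJ)/def2-SVP, in electronic energy in the gas phase, raises the barrier, counted from the separated molecules, by 5.1 kcal/mol.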